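`c1(C)cc(C(c2c(CC=C(C)C)c[c:9]c(OC[CH:3]=[CH2:4])c2C=O)=O)c2O[C@H](COc2c1)C(C)(C)O`

The bonds to be made and changed are C4-C9 and C4-C3, and the reaction as drawn is `c1(C)cc(C(c2c(CC=C(C)C)c[c:9]c(OC[CH:3]=[CH2:4])c2C=O)=O)c2O[C@H](COc2c1)C(C)(C)O>>[c:9]12cc(CC=C(C)C)c(C(=O)c3cc(C)cc4OC[C@@H](Oc43)C(C)(C)O)c(C=O)c1OC[CH:3][CH2:4]2`. C4-C9 forms between C9, the ring carbon drawn as the aryl radical, and C4, the terminal methylene carbon of the allyl group. C4-C3 drops to a single bond, and C3 carries the radical in the product. No bond is drawn as breaking. The change drawn is a closure of a six-membered ring by an aryl radical onto an allyl group. What sits beside the reacting atoms? C9 has as neighbours a ring carbon bearing hydrogen and the ring carbon bearing the oxygen of the allyl ether, and the next ring carbon along carries the formyl group. C3 is joined to the methylene carbon on that oxygen. What has to be known is how near C4 and C9 come in the transition state, and whether C4-C3 has changed there. The optimised structure has C4-C9 measuring 2.31 Å in the transition structure, alongside C4-C3 measuring 1.34 Å at the transition state. What are these lengths to be read against? The comparison lengths are C4-C3 measuring 1.32 Å at the start of the path and C4-C3 measuring 1.48 Å at the end of the path, beside C4-C9 measuring 1.51 Å at the product end of the path. What is the barrier? For the energies, the zero is the minimum at the start of the path, with gas-phase electronic energy. A neural network potential named OrbMol v2 produced both geometries and energies. The computation finds an 8.2 kcal/mol barrier. And where does the step finish? The closure comes out with a -38.0 kcal/mol reaction energy, from one end of the path to the other. The path started from one starting conformer. The potential stands in for ωB97M-V in def2-TZVPD.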